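`[cH:3]1[c:4](-[c:1]2[c:2](C)[nH]c3cc(c(Cl)cc3[c:5]2=[O:8])OC)[c:6](ccc1)[CH2:7]C` is molecule A. From the methoxy group at one end, the path enters a benzene ring that also bears chlorine; this ring is fused to a six-membered ring holding a ring nitrogen with its hydrogen, and C1 of that second ring carries the bond C4-C1 to a benzene ring with an ethyl group. Around C4-C1 of molecule A, C2 bears a methyl group, C5 bears a carbonyl oxygen, C6 bears a methylene carbon and C3 bears a hydrogen.

`[cH:13]1[c:14](-[c:11]2[n:16]([CH2:10]C#C)/c(s[cH:12]2)=N/C(=O)c2ccccc2)[c:9](C)cc(c1)C` is molecule B. From the benzoyl group at one end, the path runs through an exocyclic nitrogen into a five-membered ring containing sulfur and N16, with a propargyl group on N16, and C11 of that ring carries the bond C11-C14 to a benzene ring with two methyl groups. Of the four atoms beside the axis of molecule B, C9 bears a methyl group, C13 bears a hydrogen, N16 bears a methylene carbon and C12 bears a hydrogen.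

`[n:19]1c2ccccc2[n:18]([c:22]1-[c:17]1[cH:20]ncc[c:21]1[CH3:23])Cc1cc(=O)[nH]c2c(F)c(F)ccc12` is molecule C. From the carbonyl oxygen at one end, the path enters a six-membered ring with a ring nitrogen, fused to a benzene ring with two fluorine atoms; a methylene bridge then leads to N18 of a benzimidazole, whose C22 carries the bond C17-C22 to a pyridine ring with a methyl group. Around C17-C22 of molecule C, N18 bears a methylene carbon, N19 is bare, C21 bears a methyl group and C20 bears a hydrogen.

Each shows the passage of two linked aromatic rings through one plane. How do the three barriers rank? Behind both geometries and energies stands OrbMol v2, a neural network potential. In the flat form of molecule A C6 lines up with C5, and C3 with C2. At the transition state the angle between the two ring planes of molecule A comes to 5°; it is about 75° in the form it leaves and about 75° in the form it reaches. In the flat form of molecule B N16 lines up with C13, and C12 with C9. The twist of one ring against the other of molecule B moves from about 85° through 5° at the transition state to about 70°. The potential approximates ωB97M-V/def2-TZVPD. At the saddle point C21 of molecule C faces N19 and C20 faces N18. The twist of one ring against the other of molecule C is about 55° in the form it leaves, 4° in the transition state and about 50° in the form it reaches.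

Numbers mean gas-phase electronic energy, measured from the starting minimum. The first rotation passes through a saddle point 25.8 kcal/mol above the start for molecule A. One starting conformer of each molecule was followed. Where C6 of molecule A passes C5, H7···O8 closes to 2.00 Å at the transition state. End minus start of molecule A is 0.2 kcal/mol, too little to call one the lower. These molecules differ in more than the groups beside the axis. The second axis requires a climb of 13.8 kcal/mol to the saddle point for molecule B. At the saddle point, where N16 of molecule B meets C13, H10···H13 is down to 1.82 Å. End minus start of molecule B comes to 0.4 kcal/mol, and the two count as level. The third axis presents a 6.6 kcal/mol barrier for molecule C. Where C21 of molecule C passes N19, H23···N19 closes to 2.50 Å in the transition state. One way over the top was computed per molecule, and more may exist. The end minus the start of molecule C is 0.3 kcal/mol, too little to call one the lower. Ranked by rising barrier: molecule C, molecule B, molecule A.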